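`CS(=O)(=O)[N:2]=[N+:4]=[N-:5].CNC(=O)[CH:1]=[CH2:8]`

A methanesulfonyl group sits on N2, one end of the chain N2, N4, N5; its sulfur joins N2 to a methyl group and carries two oxygens. N4, the middle atom, bears the formal positive charge, and N5, the other end, bears the formal negative charge and no substituent. In the second molecule C1 carries a hydrogen and the carbonyl carbon of the methylamide group, whereas C8 is a methylene end with no further group on it. The reaction as drawn is `CS(=O)(=O)[N:2]=[N+:4]=[N-:5].CNC(=O)[CH:1]=[CH2:8]>>CNC(=O)[C@H:1]1[N:5]=[N:4][N:2](S(C)(=O)=O)[CH2:8]1`. As drawn, from left to right, this step is a 1,3-dipolar cycloaddition of an azide to an alkene.

The drawing joins N2, the nitrogen with the sulfonyl group, to C8, and N5 to C1, so two bonds form, N2-C8 and N5-C1. N2-N4 drops to a single bond, and so does C8-C1; N4-N5 is drawn double on both sides. The new ring holds five atoms, with C1, N5, N4, N2 and C8 around it. The sulfonyl group stays on N2 and the amide group stays on C1, and the formal charges of N4 and N5 are gone from the drawing.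

Energies are given in electronic energy at B3LYP-D3(BJ)/def2-SVP in the gas phase and a barrier is counted from the complex of the two partners, unless something else is named. By bond order is meant the Wiberg bond order in the IAO basis, by charge the IAO charge. The atoms to watch in the calculated path are N2 with C8 and N5 with C1: 3% of the way along the stretch of the path in which the bonds change, the electronic energy at B3LYP-D3(BJ)/def2-SVP in the gas phase lies 7.7 kcal/mol above the complex of the two partners; N2-C8 measures 2.47 Å (bond order 0.07), N5-C1 measures 2.70 Å (0.04). Where does the transition state lie for the pairs N2, C8 and N5, C1? The transition state comes at 45% of the stretch of the path in which the bonds change. How high is the pass that joins N2 to C8 and N5 to C1? The calculation gives a 17.2 kcal/mol barrier in electronic energy above the complex of the two partners at B3LYP-D3(BJ)/def2-SVP in the gas phase, next to a 20.9 kcal/mol barrier in electronic energy above the complex of the two partners at ωB97M-V/def2-TZVP//B3LYP-D3(BJ)/def2-SVP in the gas phase. How far have N2-C8 and N5-C1 come at that saddle point? At the transition state the two forming bonds stand, on average, at 36% of their change in bond order; under 40% counts as early and over 60% as late, so it is early; the per cent of the stretch measures something else, the place on the way. Along the path the bonds change in one stage. At the transition state the five reacting atoms form a ring, and the arrangement is s-cis: the oxygen of the non-reacting carbonyl group on C1 stands on the same side of its bond to C1 as the double bond C8-C1. The two bonds to look at next are again N2-C8 and N5-C1: 51% of the way along the stretch of the path in which the bonds change, the electronic energy at B3LYP-D3(BJ)/def2-SVP in the gas phase lies 16.9 kcal/mol above the complex of the two partners; N2-C8 measures 1.99 Å (bond order 0.46), N5-C1 measures 2.18 Å (0.39). The point at 51% of that stretch is not the path's end: its energy stands 34.7 kcal/mol above the minimum at the product end of the path. The whole step carries a reaction energy of -17.8 kcal/mol in electronic energy between the minima at the two ends of the path at B3LYP-D3(BJ)/def2-SVP in the gas phase.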